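Question: which number is "the barrier" of the step below, given that one saddle point can be quoted in several ways?

The step is `C[C:5]#[N+:9][CH2-:6].C/[N:7]=[CH:1]/CC(F)F>>C[C:5]1=[N:9][CH2:6][N:7](C)[C@@H:1]1CC(F)F`. In the left-hand molecule a methyl group sits on C5, which is triple-bonded to N9; N9 carries the formal plus charge, and C6, a methylene end, carries the formal minus charge. In the right-hand molecule a methyl group sits on N7, and C1, double-bonded to N7, carries a methylene group attached to a difluoromethyl group. Two bonds form, C5-C1 and C6-N7, while C5-N9 drops to a double bond and C1-N7 drops to a single bond. The product `CC1=NCN(C)[C@@H]1CC(F)F` holds a five-membered ring. As drawn, from left to right, this step is a 1,3-dipolar cycloaddition of a nitrile ylide to an imine.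

How high does the saddle point stand in each kind of energy, and how does the height differ with the starting point of the count? For the answer, energies are given in electronic energy at ωB97M-V/def2-TZVP//B3LYP-D3(BJ)/def2-SVP in the gas phase, unless something else is named, and a barrier is counted from the separated molecules. The calculation places the step at a barrier of 3.7 kcal/mol in electronic energy above the separated molecules at ωB97M-V/def2-TZVP//B3LYP-D3(BJ)/def2-SVP in the gas phase.

The next kind of energy adds the zero-point term, and the step then has a barrier of 5.3 kcal/mol in electronic energy with zero-point energy above the separated molecules at ωB97M-V/def2-TZVP//B3LYP-D3(BJ)/def2-SVP in the gas phase. Enthalpy comes next, with a barrier of 4.6 kcal/mol in enthalpy above the separated molecules at ωB97M-V/def2-TZVP//B3LYP-D3(BJ)/def2-SVP in the gas phase. The harmonic free energy brings a barrier of 18.2 kcal/mol in free energy (harmonic, 1 atm) above the separated molecules at ωB97M-V/def2-TZVP//B3LYP-D3(BJ)/def2-SVP in the gas phase. Treating the low modes after Grimme gives a barrier of 18.6 kcal/mol in free energy (low modes after Grimme, 1 atm) above the separated molecules at ωB97M-V/def2-TZVP//B3LYP-D3(BJ)/def2-SVP in the gas phase.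

The standard state of a dissolved molecule is the reference concentration to which its free energy is tied. With that reference, the harmonic treatment gives a barrier of 16.3 kcal/mol in free energy (harmonic, 1 M) above the separated molecules at ωB97M-V/def2-TZVP//B3LYP-D3(BJ)/def2-SVP in the gas phase. The treatment after Grimme gives a barrier of 16.7 kcal/mol in free energy (low modes after Grimme, 1 M) above the separated molecules at ωB97M-V/def2-TZVP//B3LYP-D3(BJ)/def2-SVP in the gas phase.

The count can also start elsewhere, because the two molecules form a complex at the reactant end of the path. From that minimum the step has a barrier of 9.6 kcal/mol in electronic energy above the complex of the two partners at ωB97M-V/def2-TZVP//B3LYP-D3(BJ)/def2-SVP in the gas phase. In free energy with the low modes after Grimme, the same starting point gives a barrier of 12.0 kcal/mol in free energy (low modes after Grimme, 1 atm) above the complex of the two partners at ωB97M-V/def2-TZVP//B3LYP-D3(BJ)/def2-SVP in the gas phase.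

How far apart do the two zeros lie with the basis used for the geometries? Counted from the complex of the two partners the barrier in electronic energy at B3LYP-D3(BJ)/def2-SVP in the gas phase is 7.9 kcal/mol higher than counted from the separated molecules. One caution: in a basis of this size each partner borrows the other's basis functions once the two are close, which lowers the complex and the transition state by a few kcal/mol against the separated molecules (basis-set superposition).

Where does the step lead? The path ends with a -57.1 kcal/mol reaction energy in electronic energy between the minima at the two ends of the path at B3LYP-D3(BJ)/def2-SVP in the gas phase. The path closes with a -63.3 kcal/mol reaction energy in electronic energy between the minima at the two ends of the path at ωB97M-V/def2-TZVP//B3LYP-D3(BJ)/def2-SVP in the gas phase.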